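`N[C:6]#[C:9][CH:8](N)N`

Student: How high is the barrier when H8 moves from C8 to C9 in `N[C:6]#[C:9][CH:8](N)N`, and what does the saddle point look like?

Tutor: Let me begin with somebody who had only the drawings. On seeing the structures, the forecaster thought of a shift of a hydrogen atom between neighbouring carbon atoms with nothing from outside to help. The forecaster reasoned that the hydrogen would have to pass through an arrangement in which both carbon atoms share it. Such a passage was expected to be costly, since the hydrogen should have to leave one carbon while the neighbouring carbon is rebuilt. The forecaster then argued that the amino groups should ease the climb. In the forecaster's view the two amino groups on the carbon that gives up the hydrogen would take up positive charge there, so that the hydrogen would leave rather like a hydride. The forecaster also thought, mistakenly, that the amino group at the other end of the chain would help to carry the negative charge arriving there; that group is a π donor, and is drawn with a positive charge in the product. The barrier was therefore expected to lie under the usual cost of an unassisted shift while still being a demanding one. On the look of the saddle point, the forecaster assumed that the separation of charge would make the product costly in a medium that offers no help. From this it inferred that the hydrogen should already stand closer to the carbon that receives it than to the carbon it leaves, and that the transition state would come late.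

Now read the drawings yourself before any number arrives. In the reactant C8 bears two amino groups and H8, and it is joined to C9, which is triply bonded to C6; C6 carries the third amino group. In the product `N[C:8](N)=[CH:9][C-:6]=[NH2+]` the hydrogen sits on C9. So C8-H8 breaks and C9-H8 forms. As drawn, C8-C9 rises to a double bond, C9-C6 drops from a triple to a single bond, the bond from C6 to nitrogen becomes double, and C6 is written with a negative formal charge next to a positively charged nitrogen. At the transition state C8, C9 and H8 make a ring of three atoms, and C6 lies outside it.

The geometry comes before the energy. The bond that has to go starts with C8-H8 at 1.11 Å at the reactant end of the path. At the saddle point the optimised structure has C8-H8 at 1.40 Å at the transition state. On this stretched bond, the forecast of 1.40 Å for C8-H8 was exactly right, which counts as a hit. The new contact appears as C9-H8 at 1.40 Å. The forecast of 1.35 Å for C9-H8 was 0.05 Å too short, which counts as a hit. Once the shift is complete, the hydrogen rests with C9-H8 at 1.11 Å at the product end of the path.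

Lengths tell where the atoms are; how much bonding has changed hands is a separate question. A word on terms: bond orders are Wiberg bond orders in the IAO basis and charges are IAO charges, at B3LYP-D3(BJ)/def2-SVP. The three-atom ring holds C8-H8 with a bond order of 0.45 at the transition state and C9-H8 with a bond order of 0.37. Measured against the two ends of the path, C8-H8 has covered 51% of the way to its product bond order, and C9-H8 has covered 40% of the way to its product bond order. The carbon skeleton responds as well, with C8-C9 with a bond order of 1.19 and C9-C6 with a bond order of 1.89. For the pair of bonds to hydrogen, the two forming and breaking bonds have made 45% of their change in bond order on average. Concerning the place of the saddle point on the path, the blind forecast that the transition state would be late does not hold: the saddle point is central. As to the course of the whole event, the path runs in one stage.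

That leaves your question about the height. One convention beforehand: what follows is electronic energy at ωB97M-V/def2-TZVP on geometries from B3LYP-D3(BJ)/def2-SVP in the gas phase wherever nothing else is named, with each barrier counted from the minimum at the reactant end of the path. For the hydrogen shift the calculation finds a barrier in electronic energy above the minimum at the reactant end of the path at ωB97M-V/def2-TZVP//B3LYP-D3(BJ)/def2-SVP in the gas phase that comes to 48.6 kcal/mol. And the verdict on the height: the blind forecast of 48.0 kcal/mol for the barrier in electronic energy above the minimum at the reactant end of the path at ωB97M-V/def2-TZVP//B3LYP-D3(BJ)/def2-SVP in the gas phase was 0.6 kcal/mol too low, which counts as a hit.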